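Read the groups around the reacting atoms straight off the drawing: `N#CC[C:6]#[N+:4][S-:2].C1CC[C:9](=[O:8])C1>>N#CC[C:6]1=[N:4][S:2][C:9]2(CCCC2)[O:8]1`. The left-hand partner is `N#CC[C:6]#[N+:4][S-:2]`. Its carbon C6 carries one substituent, a methylene group, and that methylene carries a cyano group. From C6 the chain runs through N4 to S2, which ends the molecule. C6 is joined to N4 by a triple bond. As drawn, N4 bears a formal plus charge and S2 a formal minus charge, and S2 has nothing else on it. The cyano group stands two bonds away from C6, and the drawing leaves it untouched on both sides of the arrow. The right-hand partner is `[O:8]=[C:9]1CCCC1`, cyclopentanone, a five-membered all-carbon ring holding a ketone group. Its carbonyl carbon C9 has a double bond to O8 and a ring methylene group on each side, and it carries no hydrogen. O8 has no other neighbour.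

As drawn, from left to right, this step is a 1,3-dipolar cycloaddition of a nitrile sulfide to a carbonyl group.

Now the bookkeeping at the bench chemist's level, atom by atom. Two bonds form. C6-O8 is a new bond between the carbon of the nitrile sulfide and the ketone oxygen. S2-C9 is a new bond between the sulfur end and the ketone carbon. C6-N4 drops from a triple to a double bond, and O8-C9 drops to a single bond. N4 keeps S2 as a neighbour, and the formal charges on N4 and S2 are gone in the product, `N#CC[C:6]1=[N:4][S:2][C:9]2(CCCC2)[O:8]1`. C6 ends up with O8, N4 and the methylene group as its neighbours. C9 ends up with O8, S2 and its two ring methylene groups. The product is a spiro compound: a new five-membered ring, holding oxygen, sulfur, nitrogen and two carbons, shares one carbon with the old cyclopentane ring. The cyanomethyl side chain stays on the new ring at C6.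

Counted from the complex of the two partners, the energies are electronic, at B3LYP-D3(BJ)/def2-SVP in the gas phase; how far a bond has come is measured by the share made of its change in Wiberg bond order from end to end of the path. 14.8 kcal/mol up to the saddle point, -22.3 kcal/mol from end to end of the path. The saddle point in numbers: C6-O8 1.87 Å (bond order 0.36) and S2-C9 2.76 Å (bond order 0.28). On the mean the two forming bonds have come 32% of their way at the saddle point; the 56 steps of its class computed alike show a median of 32%, eight of ten between 29% and 34%: this step lies inside that span. Cut in two at their median reaction energy, -23.5 kcal/mol, these steps stand so: the more downhill half has its saddle points at a median of 31%, the other half at 32%: within a point of each other: in this class the two halves do not part; this step is of the less downhill half. Three classes computed alike, in the order of their median reaction energies, each with that median and with the median of how far the bonds have come at its saddle points: 154 steps of the kind a 1,3-dipolar cycloaddition of an azide to an alkyne: -66.5 kcal/mol, 22%; this step's own class, 56 steps: -23.5 kcal/mol, 32%; 385 steps of the kind an azide-tetrazole ring closure: +0.9 kcal/mol, 36%. On a next step of this step's class allow for 3 points to either side of the class's median: eight of ten or more of its steps lie within that. With the geometries unchanged, a better level, ωB97M-V/def2-TZVP, gives this step a reaction energy of -31.9 kcal/mol. At ωB97M-V/def2-TZVP the median reaction energy for this step's class would be about -36 kcal/mol in place of -23.5 kcal/mol. At ωB97M-V/def2-TZVP the median reaction energy for the azide-tetrazole ring closure would be about -5 kcal/mol in place of +0.9 kcal/mol, so over half of the steps counted for it are downhill, not uphill.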